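`CO/[CH:6]=[CH:5]/[CH:8]=[CH2:9].O=C[C:2](Cl)=[CH2:1]`

Six atoms make up the ring in which the bonds change at the saddle point: C1, C2, C9, C8, C5 and C6, taken from the reaction `CO/[CH:6]=[CH:5]/[CH:8]=[CH2:9].O=C[C:2](Cl)=[CH2:1]>>CO[C@@H:6]1[CH:5]=[CH:8][CH2:9][C@@:2](Cl)(C=O)[CH2:1]1`. As drawn, from left to right, this step is a Diels-Alder reaction.

Start with what the drawing settles. C9 is the methylene end of the chain that carries the methoxy group on C6. C2 bears the chlorine and the formyl group, and C1 is its methylene partner. Two bonds form: C9-C2 and C6-C1. C2-C1 drops to a single bond, C9-C8 drops to a single bond, C5-C6 drops to a single bond, and C8-C5 rises to a double bond. The product is a ring of six carbons, with the chlorine and the formyl group on C2 and the methoxy group on C6. This saddle point is exo, the reference group being the formyl group, and s-cis.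

What has to be known before any barrier is quoted? First, where the geometries come from. The saddle point and the minima on both sides were optimised at B3LYP-D3(BJ)/def2-SVP, and every other level here is a single point on those geometries. Two questions stay open. How far does the barrier differ when only the level of the energy is changed? And how high is it at each level?

The setting, unless another is named: electronic energy, B3LYP-D3(BJ)/def2-SVP, the gas phase, with a barrier measured from the separated molecules.

Take the single points one at a time, and ask for the difference before the height. In electronic energy in the gas phase, the change from B3LYP-D3(BJ)/def2-SVP to ωB97M-V/def2-TZVP//B3LYP-D3(BJ)/def2-SVP raises the barrier, counted from the separated molecules, by 6.2 kcal/mol. One level is one case, and the other has to be asked for separately. In electronic energy in the gas phase, the change from B3LYP-D3(BJ)/def2-SVP to ωB97X-D/def2-TZVP//B3LYP-D3(BJ)/def2-SVP raises the barrier, counted from the separated molecules, by 7.7 kcal/mol.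

A difference still leaves the height open. What is the number at the geometry's own level? The calculation begins from a 12.1 kcal/mol barrier above the separated molecules, in electronic energy at B3LYP-D3(BJ)/def2-SVP in the gas phase. And with the first single point? The answer is an 18.3 kcal/mol barrier above the separated molecules, in electronic energy at ωB97M-V/def2-TZVP//B3LYP-D3(BJ)/def2-SVP in the gas phase. And the second single point? Next comes a 19.8 kcal/mol barrier above the separated molecules, in electronic energy at ωB97X-D/def2-TZVP//B3LYP-D3(BJ)/def2-SVP in the gas phase.

The barrier covers one point of the path, and the two ends remain to be asked about. What lies between them? The calculation has a reaction energy of -40.6 kcal/mol between the separate, relaxed molecules of the two sides, in electronic energy at B3LYP-D3(BJ)/def2-SVP in the gas phase. For the first single point the answer is a reaction energy of -43.2 kcal/mol between the separate, relaxed molecules of the two sides, in electronic energy at ωB97M-V/def2-TZVP//B3LYP-D3(BJ)/def2-SVP in the gas phase. For the second it is a reaction energy of -40.7 kcal/mol between the separate, relaxed molecules of the two sides, in electronic energy at ωB97X-D/def2-TZVP//B3LYP-D3(BJ)/def2-SVP in the gas phase.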